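Notes to self on what "the barrier" means for this cycloaddition. Start with the drawings. The first reactant is `C=C/[CH:4]=[N+:7](/C)[O-:6]`: C4 carries a vinyl group and one hydrogen, N7 carries a methyl group and the formal positive charge, O6 the formal negative charge. The second reactant is `C[C:1]#[CH:2]`: C1 bears a methyl group, C2 only a hydrogen. The product is `C=C[C@@H:4]1[N:7](C)[O:6][C:1](C)=[CH:2]1`, a ring of five atoms as drawn. C4-C2 forms and O6-C1 forms. C4-N7 drops to a single bond, and the triple bond between C2 and C1 is drawn as a double bond afterwards.

Before any numbers, the estimate from structures alone. The forecaster reasoned that propyne has no activating group, so it expected a wide frontier orbital gap. The forecaster thought the vinyl group on C4 would stabilise the dipole and would have to twist partly out of conjugation on the way up. For the reaction energy, the forecaster argued that trading two pi bonds for two sigma bonds should release energy. It reasoned that the lost vinyl conjugation and the weak bond between nitrogen and oxygen in the ring would temper that release.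

Convention for everything below: barriers are counted from the separated molecules; unless something else is named they are given in electronic energy, in the gas phase, at ωB97M-V/def2-TZVP//B3LYP-D3(BJ)/def2-SVP. For the saddle point the calculation finds a barrier in electronic energy above the separated molecules at ωB97M-V/def2-TZVP//B3LYP-D3(BJ)/def2-SVP in the gas phase that comes to 15.1 kcal/mol. Against that number, the blind forecast of 19.5 kcal/mol for the barrier in electronic energy above the separated molecules at ωB97M-V/def2-TZVP//B3LYP-D3(BJ)/def2-SVP in the gas phase lies 4.4 kcal/mol over the calculated value. The step ends with a reaction energy of -46.3 kcal/mol in electronic energy between the separate, relaxed molecules of the two sides at ωB97M-V/def2-TZVP//B3LYP-D3(BJ)/def2-SVP in the gas phase. The blind forecast of -33.0 kcal/mol for the reaction energy in electronic energy between the separate, relaxed molecules of the two sides at ωB97M-V/def2-TZVP//B3LYP-D3(BJ)/def2-SVP in the gas phase lies 13.3 kcal/mol over the calculated value.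

Now the same saddle point in other kinds of energy. Zero-point energy is the vibrational energy that a molecule keeps even in its lowest vibrational state. As the opening correction, going from electronic energy to electronic energy with zero-point energy at B3LYP-D3(BJ)/def2-SVP in the gas phase raises the barrier, counted from the separated molecules, by 1.1 kcal/mol. With that correction one has a barrier in electronic energy with zero-point energy above the separated molecules at ωB97M-V/def2-TZVP//B3LYP-D3(BJ)/def2-SVP in the gas phase that comes to 16.2 kcal/mol. For the thermal step, going from electronic energy to enthalpy at B3LYP-D3(BJ)/def2-SVP in the gas phase moves the barrier, counted from the separated molecules, by 0.4 kcal/mol, which counts as about the same. Free energy is the next kind: going from electronic energy to free energy (harmonic, 1 atm) at B3LYP-D3(BJ)/def2-SVP in the gas phase raises the barrier, counted from the separated molecules, by 12.5 kcal/mol. The harmonic result is a barrier in free energy (harmonic, 1 atm) above the separated molecules at ωB97M-V/def2-TZVP//B3LYP-D3(BJ)/def2-SVP in the gas phase that comes to 27.6 kcal/mol. Changing the treatment of the low modes leaves a barrier in free energy (low modes after Grimme, 1 atm) above the separated molecules at ωB97M-V/def2-TZVP//B3LYP-D3(BJ)/def2-SVP in the gas phase that comes to 27.8 kcal/mol. Last comes the standard state, where the same treatment yields a barrier in free energy (low modes after Grimme, 1 M) above the separated molecules at ωB97M-V/def2-TZVP//B3LYP-D3(BJ)/def2-SVP in the gas phase that comes to 25.9 kcal/mol.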